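`COC(=O)[C:2]1=[C:4](C(OC)OC)[C@@H:8]2O[C@H:6]1[CH:5]=[CH:3]2`

Read off the drawn reactant, the groups stand at the two ends of one carbon-carbon double bond: C2 carries a methyl ester group, attached through its carbonyl carbon, and C4 carries a dimethoxymethyl group, a carbon with one hydrogen and two methoxy groups. The reaction as drawn is `COC(=O)[C:2]1=[C:4](C(OC)OC)[C@@H:8]2O[C@H:6]1[CH:5]=[CH:3]2>>COC(=O)[c:2]1[c:4](C(OC)OC)[cH:8]o[cH:6]1.[CH:3]#[CH:5]`. As drawn, from left to right, this step is a retro-Diels-Alder loss of an alkyne from a 7-oxanorbornadiene to a furan.

The reactant is a bicycle. Its two bridgehead carbons, C6 and C8, each carry one hydrogen and are linked by three bridges: the single ring oxygen, the substituted pair C2 and C4, and the unsubstituted pair C5 and C3, each of whose carbons carries one hydrogen and nothing else. C2 is bonded to C6, C4 to C8, C5 to C6 and C3 to C8. The ester group therefore stands one bond away from bridgehead C6, and the dimethoxymethyl group one bond away from bridgehead C8.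

Two bonds break in this step, C8-C3 and C6-C5, and both are single bonds between a bridgehead and the unsubstituted pair. No bond forms between atoms that were apart. The two breaking bonds are alike in kind, yet their surroundings as drawn differ: the bridgehead of C8-C3 is joined to C4, which bears the dimethoxymethyl group, and the bridgehead of C6-C5 is joined to C2, which bears the ester group.

The remaining four changes are changes of order. C5-C3, a double bond in the reactant, rises to a triple bond, and that pair leaves with its two hydrogens as acetylene, `C#C`. C8-C4 rises to a double bond, C2-C6 rises to a double bond, and C4-C2 drops to a single bond, as a Kekulé drawing of the product shows. What remains is the five-membered ring of the furan `COC(=O)[c:2]1[cH:6]o[cH:8][c:4]1C(OC)OC`: the oxygen, C6, C2, C4 and C8. The ring oxygen keeps its bonds to C6 and C8, each of which keeps its hydrogen. The ester and dimethoxymethyl groups stay on C2 and C4, now neighbouring ring carbons of the furan.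

A bond's progress is the share made of its change in Wiberg bond order from end to end of the path; the energies, electronic, in the gas phase, at B3LYP-D3(BJ)/def2-SVP, count from the minimum at the reactant end of the path. This step's barrier is 37.5 kcal/mol and its reaction energy +10.7 kcal/mol. The saddle point in numbers: C8-C3 2.19 Å (bond order 0.36) and C6-C5 2.10 Å (bond order 0.42). On the mean the two breaking bonds have come 60% of their way at the saddle point; the 90 steps of its class computed alike show a median of 60%, eight of ten between 59% and 62%: this step lies at that median. Halved at the median of their reaction energies, +11.2 kcal/mol, these steps show a median of 60% at the saddle points of the less uphill half and of 61% in the other half: in this class the two halves do not part clearly; this step is of the less uphill half. Three classes, computed alike and ordered by their median reaction energies, each with that median and, behind it, the median of how far the bonds have come at its saddle points: a 1,3-dipolar cycloaddition of a nitrile sulfide to an alkyne, 205 steps: -75.4 kcal/mol, 18%; a [3,3]-sigmatropic rearrangement of an allylic imidate to an amide (the Overman type), 90 steps: -19.1 kcal/mol, 45%; this step's class, 90 steps: +11.2 kcal/mol, 60%.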